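`O=[C:7]1[CH2:3]/[C:2](=C\OC(F)(F)F)[O:8]1>>O=[C:7]=[O:8].FC(F)(F)OC=[C:2]=[CH2:3]`

`C[Si](C)(C)C/C=[C:2]1\[CH2:3][C:7](=O)[O:8]1>>C[Si](C)(C)CC=[C:2]=[CH2:3].O=[C:7]=[O:8]`

Each of the two reactions drawn here, read from left to right, is a loss of carbon dioxide from a 4-alkylidene beta-lactone to an allene.

What stays the same in both reactions is the core of the reactant: a four-membered lactone ring of three carbons and one oxygen, with a carbonyl group in the ring and a carbon-carbon double bond leading out of it. The labels are also common to the trifluoromethoxy member and the (trimethylsilyl)methyl member: C7 is the carbonyl carbon, C3 the ring methylene, O8 the ring oxygen, and C2 the ring carbon that carries the outer double bond. Two bonds break, C3-C7 and O8-C2, and no bond forms between atoms that were apart. C3-C2 rises to a double bond, and so does C7-O8. The one group that is changed stands on the outer alkene carbon, which is bonded to C2 and is in neither of the breaking bonds: the group sits next to a reacting atom. The trifluoromethoxy member carries it through an oxygen, and the (trimethylsilyl)methyl member through a methylene carbon. C7 departs with its two oxygens as carbon dioxide, and C3, C2 and the outer carbon remain as the allene, which keeps the group on its end carbon.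

Either member's barrier starts from the reactant at its lowest located minimum; a gap is called only where it is larger than 1.0 kcal/mol; the energies in both media rest on the geometries optimised in the gas phase; the numbers compared are electronic energies at B3LYP-D3(BJ)/def2-SVP.

In the gas phase one finds a barrier of 52.3 kcal/mol for the trifluoromethoxy member and of 46.5 kcal/mol for the (trimethylsilyl)methyl member, a gap of 5.8 kcal/mol with the (trimethylsilyl)methyl member as the lower.

The trifluoromethoxy member's barrier stands at 52.3 kcal/mol and the (trimethylsilyl)methyl member's at 43.1 kcal/mol in a conductor-like polarizable continuum model of acetonitrile; the gap is 9.2 kcal/mol, and the lower barrier is the (trimethylsilyl)methyl member's.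

With the change of medium the trifluoromethoxy member's barrier moves by 0.0 kcal/mol and the (trimethylsilyl)methyl member's by -3.4 kcal/mol; with its sign, as the (trimethylsilyl)methyl member's barrier less the trifluoromethoxy member's, the gap reads -5.8 kcal/mol and then -9.2 kcal/mol: a move of 3.4 kcal/mol.

Among 48 counted pairs that 48 reactions of the class form, a barrier's move has a median size of 2.4 kcal/mol, a gap's move one of 1.3 kcal/mol, and eight of ten gaps move by no more than 2.5 kcal/mol; among the 35 pairs with a called gap in the gas phase the order is the same in the conductor-like model of acetonitrile for 31, the other way round for 1 and too close to call for 3; this pair is among those counted.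

As for a further pair of this class, what the gap is in the gas phase serves as the estimate in the conductor-like model of acetonitrile, and 2.5 kcal/mol is what eight of ten keep within; the barriers themselves move somewhat further: 2.4 kcal/mol in the median against 1.3 kcal/mol, less than twice as far; the 2.5 kcal/mol comes from the spread of the gaps' moves and holds nothing of the error of the continuum model.

Here the gap moves by 3.4 kcal/mol and so lies beyond the 2.5 kcal/mol that eight of ten keep; the (trimethylsilyl)methyl member has the lower barrier in the gas phase and in the conductor-like model of acetonitrile alike: the order holds.

How often such an estimate holds was counted on some computed cases of the class; for further cases it may hold less often.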